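`C/[N:1]=[C:2](\O)[CH2:5][N:7]=O`

Start with the bonds. N7-N1 forms. C5-N7 breaks. That is the whole traffic in sigma bonds: the nitroso group leaves carbon and lands on nitrogen.

I write the reactant down as `C/[N:1]=[C:2](\O)[CH2:5][N:7]=O`. N1 carries a methyl group and is doubly bonded to C2. C2 carries a hydroxyl group and the methylene carbon C5. C5 holds the nitroso nitrogen N7. The chain therefore reads N1, C2, C5, N7, and its two ends are the atoms that must meet.

Now the product, `C[N:1]([N:7]=O)[C:2](O)=[CH2:5]`. N7 is attached to N1. C2-N1 drops to a single bond. C5-C2 rises to a double bond, and C5 is now a terminal methylene end. The hydroxyl group stays on C2, the methyl group stays on N1, and the oxygen stays on N7. Nothing else in the molecule is touched.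

What does the saddle point look like? The reacting atoms N1, C2, C5 and N7 form a ring of four atoms there. I accept that shape and move on.

Next I need an energy, and before that a convention. I fix it once: barriers are counted from the minimum at the reactant end of the path; unless something else is named they are given in electronic energy, in the gas phase, at B3LYP-D3(BJ)/def2-SVP. The saddle point and the minima on both sides of it were optimised at that level. Every other level is a single point on those same structures.

My questions are these. How high is the barrier at the level of the geometries? What does the dispersion term do to it? What does the third level make of the same saddle point? And on which side of zero does the reaction energy stand at each level?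

I take the climb through all three levels at once: with the saddle point and the minima on both sides kept as optimised at B3LYP-D3(BJ)/def2-SVP, the barrier in electronic energy above the minimum at the reactant end of the path in the gas phase comes to 28.3 kcal/mol at B3LYP-D3(BJ)/def2-SVP, 29.6 kcal/mol at B3LYP/def2-SVP and 38.5 kcal/mol at M06-2X/def2-TZVP.

I isolate the dispersion term: at B3LYP-D3(BJ)/def2-SVP, in electronic energy, the D3(BJ) dispersion term lowers the barrier, counted from the minimum at the reactant end of the path, by 1.3 kcal/mol.

Then the step to the third level: in electronic energy in the gas phase, the change from B3LYP-D3(BJ)/def2-SVP to M06-2X/def2-TZVP//B3LYP-D3(BJ)/def2-SVP raises the barrier, counted from the minimum at the reactant end of the path, by 10.2 kcal/mol.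

Now the two ends of the path. With the geometries' own level the calculation finds a reaction energy of -2.1 kcal/mol in electronic energy between the minima at the two ends of the path at B3LYP-D3(BJ)/def2-SVP in the gas phase. With the dispersion term left out I get a reaction energy of -1.7 kcal/mol in electronic energy between the minima at the two ends of the path at B3LYP/def2-SVP//B3LYP-D3(BJ)/def2-SVP in the gas phase. The third level yields a reaction energy of 1.6 kcal/mol in electronic energy between the minima at the two ends of the path at M06-2X/def2-TZVP//B3LYP-D3(BJ)/def2-SVP in the gas phase.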